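What could the forecaster see? It saw the structures, the bonds that change, the level, the medium and the question. It saw no number of the calculation. I start from the same place and take the drawing as it stands.

The step as drawn: `C/[CH:3]=[CH:2]/[CH:5]=[CH:4]/Cl.N#Cc1cccc([CH:1]=[O:9])c1>>C[C@@H:3]1[CH:2]=[CH:5][C@H:4](Cl)[C@H:1](c2cccc(C#N)c2)[O:9]1`.

The step drawn here, read from left to right, is a hetero-Diels-Alder reaction of a diene with a heterodienophile.

Partner A is `C/[CH:3]=[CH:2]/[CH:5]=[CH:4]/Cl`, which bears C2, C3, C4 and C5, and partner B is `N#Cc1cccc([CH:1]=[O:9])c1`, which bears C1 and O9.

I read the drawing atom by atom. C3 carries the methyl group and C4 carries the chlorine. C1 is the aldehyde carbon, O9 is its oxygen, and C1 also bears the ring with the cyano group. Two bonds form: C4-C1 and C3-O9. C5-C2 rises to a double bond. C2-C3 and C4-C5 each drop to a single bond, and C1-O9 drops to a single bond as well. The product ring holds six atoms: O9, C3, C2, C5, C4 and C1.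

Now the forecaster's line of thought. The forecaster reasoned that C1 would be the electrophilic end of the carbonyl group. It expected the cyano group to make C1 more electron poor. The forecaster expected a diene terminus to attack C1. It reasoned that positive character would gather over C3, C2 and C5 once C4 began bonding to C1. The methyl group on C3 should stabilize that character. O9 was thought to be a weak nucleophile. The forecaster concluded that C3-O9 would be the reluctant bond. It expected the carbon-carbon bond to be clearly more advanced at the transition state, and it expected C3-O9 to stay stretched out. Both bonds should still be partly formed, so the transition state should count as central.

The barrier came from a separate argument. The forecaster judged an aldehyde to be a poor partner for a diene. It reasoned that chlorine and methyl would donate little. It also expected a free energy cost for bringing two molecules together. From these points the forecaster inferred a demanding climb and committed to a figure.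

I leave the forecast now and open the calculation. I take the saddle point before anything else. It has a single imaginary frequency of 510i cm-1, and the path runs in one stage.

I go to the carbon-carbon bond. The optimised structure has C4-C1 measuring 2.09 Å at the transition state. The forecast of 2.05 Å for C4-C1 came out 0.04 Å too short, which counts as a hit.

I go to the carbon-oxygen bond. Here the saddle point has C3-O9 measuring 1.94 Å. The forecast of 2.45 Å for C3-O9 came out 0.51 Å too long.

For scale I look at the finished ring, with C4-C1 measuring 1.56 Å at the product end of the path and C3-O9 measuring 1.44 Å.

Next comes the bonding itself. Here charges are IAO charges and bond orders are Wiberg bond orders in the IAO basis. The saddle point carries a bond order of 0.44 for C4-C1 at the transition state and a bond order of 0.41 for C3-O9. How far has each bond come? C4-C1 has covered 46% of the way to its product bond order, and C3-O9 has covered 44% of the way to its product bond order. The two forming bonds have made 45% of their change in bond order on average. The blind forecast that the transition state would be central holds: this is a central transition state.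

I want the remaining skeleton as well. Partner A shows a bond order of 1.49 for C5-C2 at the transition state, a bond order of 1.35 for C4-C5 and a bond order of 1.35 for C2-C3. The carbonyl group of partner B shows a bond order of 1.38 for C1-O9.

What does the motion at the saddle point do? C4-C1 makes up 57% of the stretching of the two forming bonds in the imaginary mode, and C3-O9 makes up 43% of the stretching of the two forming bonds in the imaginary mode. Over the whole path, along the path C4-C1 and C3-O9 change together.

Then the charge flow between the two molecules. Partner A has given up 0.23 e of charge at the transition state, and partner B has taken up 0.23 e of charge at the transition state. On the oxygen, the path opens with a charge of -0.39 e on O9 at the reactant end of the path and reaches a charge of -0.45 e on O9 at the transition state.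

The energies are all that remain. Energies are given in free energy (harmonic, 1 M) at B3LYP-D3(BJ)/def2-SVP in the gas phase and a barrier is counted from the separated molecules, unless something else is named. The step as a whole comes with a -7.0 kcal/mol reaction energy at B3LYP-D3(BJ)/def2-SVP in the gas phase, in free energy (harmonic, 1 M), between the separate, relaxed molecules of the two sides.

Now the climb, and I take the other levels on the same structures one at a time. One of them gives a 31.3 kcal/mol barrier at M06-2X/6-31G(d)//B3LYP-D3(BJ)/def2-SVP in the gas phase, in free energy (harmonic, 1 M), above the separated molecules. A second gives a 32.0 kcal/mol barrier at M06-2X/6-311+G(d,p)//B3LYP-D3(BJ)/def2-SVP in the gas phase, in free energy (harmonic, 1 M), above the separated molecules. A third gives a 34.3 kcal/mol barrier at M06-2X/def2-TZVP//B3LYP-D3(BJ)/def2-SVP in the gas phase, in free energy (harmonic, 1 M), above the separated molecules.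

I check a surrounding medium too. The barrier, counted from the separated molecules, rises by 1.9 kcal/mol on the way from the gas phase into the SMD (solvation model based on density) continuum model of acetonitrile, at B3LYP-D3(BJ)/def2-SVP, in electronic energy. Likewise, the barrier, counted from the separated molecules, rises by 1.7 kcal/mol on the way from the gas phase into the SMD (solvation model based on density) continuum model of toluene, at B3LYP-D3(BJ)/def2-SVP, in electronic energy.

One number is still open, the one the forecast committed to. The calculation arrives at a 28.5 kcal/mol barrier at B3LYP-D3(BJ)/def2-SVP in the gas phase, in free energy (harmonic, 1 M), above the separated molecules. The blind forecast of 33.0 kcal/mol for the barrier in free energy (harmonic, 1 M) above the separated molecules at B3LYP-D3(BJ)/def2-SVP in the gas phase came out 4.5 kcal/mol too high.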